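The ethyl member: `CC/[CH:8]=[CH:1]/[O:2][CH2:3][C:9]#[CH:4]>>CC[C@H:8]([CH:4]=[C:9]=[CH2:3])[CH:1]=[O:2]`

The ethoxycarbonyl member: `CCOC(=O)/[CH:8]=[CH:1]/[O:2][CH2:3][C:9]#[CH:4]>>CCOC(=O)[C@H:8]([CH:4]=[C:9]=[CH2:3])[CH:1]=[O:2]`

Taken from left to right as drawn, the one reaction is a propargyl Claisen-type [3,3]-sigmatropic rearrangement to an allene and so is the other.

One thing differs between the two structures: C8 carries an ethyl group in the ethyl member and an ethoxycarbonyl group, joined through its carbonyl carbon, in the ethoxycarbonyl member. Left-hand side, in each member: one open-chain molecule. C8 is double-bonded to C1, C1 carries O2, O2 is joined to C3, a methylene carbon, and C3 is attached to C9 of the triple bond C9-C4, with C4 as the terminal carbon bearing a hydrogen. Right-hand side, in each member: again one open-chain molecule, an aldehyde whose carbonyl group is C1-O2 and whose C8 also bears the allene unit C4, C9, C3. New on the right: C8-C4 forms. Gone from the right: O2-C3 breaks. C1-O2 rises to a double bond and so does C3-C9, C8-C1 drops to a single bond, and C9-C4 is drawn double on the right where it is triple on the left. The changed group stands directly on C8 on each side, an atom whose bonds change: on the left at one end of the double bond C8-C1, on the right on the carbon bearing the new bond C8-C4.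

Only the kind of energy changes; level and medium stay B3LYP-D3(BJ)/def2-SVP and the gas phase; reaction energies are ranked with their signs, the more negative being the lower, and not ranked at 1.0 kcal/mol or less apart; either member's reaction energy is a difference between the reactant and the product, each at its lowest located minimum: right-hand side less left-hand side; neither kind of energy has structures of its own: structures and harmonic frequencies are those of B3LYP-D3(BJ)/def2-SVP; free energy is meant at 298.15 K, with each molecule as an ideal gas at 1 atm.

In electronic energy, -24.1 kcal/mol is computed as the reaction energy of the ethyl member, -15.9 kcal/mol as that of the ethoxycarbonyl member; the ethyl member's reaction energy is the lower of the two, by 8.2 kcal/mol.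

The reaction energies in free energy are -25.1 kcal/mol (the ethyl member) and -18.2 kcal/mol (the ethoxycarbonyl member): a difference of 6.9 kcal/mol, and the ethyl member lies lower.

The difference, the ethoxycarbonyl member's reaction energy less the ethyl member's, is itself a reaction energy: that of a formal exchange, the ethoxycarbonyl member's reaction run forwards and the ethyl member's run backwards.

The step from electronic energy to free energy changes the reaction energy of the ethyl member by -1.0 kcal/mol and that of the ethoxycarbonyl member by -2.3 kcal/mol: the difference goes from +8.2 kcal/mol to +6.9 kcal/mol, a change of 1.3 kcal/mol.

From 54 reactions of this class 79 pairs were formed and counted: a pair's difference changes by a median of 0.9 kcal/mol, against 1.2 kcal/mol for a reaction energy alone, both as sizes; in eight pairs out of ten the change is 1.5 kcal/mol or less; 69 pairs can be ranked in electronic energy, and in free energy the ranking is unchanged in 67, reversed in none and lost, as too close, in 2; that count includes this pair.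

Looking ahead to the next pair of this class, no correction is applied: the difference in electronic energy is taken over in free energy, and eight times out of ten that misses by 1.5 kcal/mol or less; the lower member stays the lower in 67 of 69 pairs that can be ranked; for a single reaction energy the median shift is 1.2 kcal/mol, above the difference's 0.9 kcal/mol yet under two times that; what is measured is the change of the kind of energy, not the error of the harmonic treatment.

Held against that rule, this pair's difference changes by 1.3 kcal/mol, within the rule's 1.5 kcal/mol; the ethyl member stays the lower member, in electronic energy and in free energy.

How often such an estimate holds was counted on some computed cases of the class; for further cases it may hold less often.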